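The reactant `[CH2:4]=[CH:3][O:8][CH2:5]/[CH:7]=[CH:9]\C#N` is an allyl vinyl ether. O8 links the vinyl carbon C3 to the methylene carbon C5. C3 carries a double bond to the terminal C4, and C5 is joined to C7, which is doubly bonded to C9. A cyano group sits on C9, cis to C5 across that double bond.

Which bonds must change to reach `[CH2:5]=[CH:7][C@H:9](C#N)[CH2:4][CH:3]=[O:8]`? C4-C9 forms and O8-C5 breaks. C3-O8 rises to a double bond and C5-C7 rises to a double bond. C4-C3 drops to a single bond and C7-C9 drops to a single bond. The reacting atoms form a ring of six atoms at the transition state, in a chair shape.

What would one expect for the energy balance? The forecaster reasoned that trading a carbon-carbon double bond for a carbonyl group should release energy. It thought that the conjugation of the cyano group with its alkene would be given up once C9 becomes saturated, so the release should be reduced against the unsubstituted case.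

How high should the climb be? The forecaster argued that the cis alkene would push the cyano group into a pseudo-axial place in the chair, at some expected cost. It reasoned that the cyano group would offer the allyl unit no help with the partial positive character expected there, so the barrier should lie somewhat above that of the parent.

Now energies are needed, and their convention comes with them: the level is ωB97M-V/def2-TZVP//B3LYP-D3(BJ)/def2-SVP in the gas phase and the energies are given in electronic energy, unless something else is named; a barrier is counted from the reactant at its lowest located minimum. For the saddle point the calculation finds a barrier of 34.9 kcal/mol in electronic energy above the reactant at its lowest located minimum at ωB97M-V/def2-TZVP//B3LYP-D3(BJ)/def2-SVP in the gas phase. On the height of the climb, the blind forecast of 31.0 kcal/mol for the barrier in electronic energy above the reactant at its lowest located minimum at ωB97M-V/def2-TZVP//B3LYP-D3(BJ)/def2-SVP in the gas phase lies 3.9 kcal/mol under the calculated value. The blind forecast of -15.0 kcal/mol for the reaction energy in electronic energy between the separate, relaxed molecules of the two sides at ωB97M-V/def2-TZVP//B3LYP-D3(BJ)/def2-SVP in the gas phase lies 0.3 kcal/mol under the calculated value and counts as a hit.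

What does each further kind of energy do to this number? With the vibrations added, going from electronic energy to electronic energy with zero-point energy at B3LYP-D3(BJ)/def2-SVP in the gas phase lowers the barrier, counted from the reactant at its lowest located minimum, by 1.4 kcal/mol. Next in line, going from electronic energy to enthalpy at B3LYP-D3(BJ)/def2-SVP in the gas phase lowers the barrier, counted from the reactant at its lowest located minimum, by 1.8 kcal/mol. For the harmonic free energy, going from electronic energy to free energy (harmonic, 1 atm) at B3LYP-D3(BJ)/def2-SVP in the gas phase moves the barrier, counted from the reactant at its lowest located minimum, by 0.1 kcal/mol, which counts as about the same. With the low modes treated after Grimme, going from electronic energy to free energy (low modes after Grimme, 1 atm) at B3LYP-D3(BJ)/def2-SVP in the gas phase moves the barrier, counted from the reactant at its lowest located minimum, by 0.5 kcal/mol, which counts as about the same.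

The standard state of a free energy for dissolved species is a fixed reference concentration of one mole per litre in place of a reference pressure. In that standard state the step has a barrier of 35.0 kcal/mol in free energy (harmonic, 1 M) above the reactant at its lowest located minimum at ωB97M-V/def2-TZVP//B3LYP-D3(BJ)/def2-SVP in the gas phase.

From where else can the count begin? Followed back from the saddle point, the path ends in a minimum of its own, and from there the computed result is a barrier of 33.2 kcal/mol in electronic energy above the minimum at the reactant end of the path at ωB97M-V/def2-TZVP//B3LYP-D3(BJ)/def2-SVP in the gas phase.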